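What can be trusted before any energy is known? Only the drawing, so start there. The acetyl member is drawn as `CC(=O)[N-:6]/[N+:4](C)=[N:8]/C.C[C:2](CC#N)=[CH2:5]>>CC(=O)[N:6]1[N:4](C)[N:8](C)[C@:2](C)(CC#N)[CH2:5]1`. N6 carries the acetyl group, N4 and N8 each carry a methyl group, C2 carries a methyl and a cyanomethyl group, and C5 is a bare methylene end. The trifluoroacetyl member keeps the same alkene and has `C/[N:8]=[N+:4](\C)[N-:6]C(=O)C(F)(F)F` as its nitrogen partner. N6-C5 and N8-C2 form in this step, and a ring of five atoms closes. The varied group therefore sits directly on N6, an atom that gains a bond.

What should such a group do to the barrier? The forecaster reasoned that the alkene would donate into the empty orbital of the nitrogen partner. It expected the trifluoroacetyl group to pull density from N6 harder than acetyl and to lower that orbital. It also expected the trifluoroacetyl partner to pay more to bend toward the transition state. The forecaster judged that the orbital gain would outweigh this cost. The forecaster concluded that the trifluoroacetyl member would have the lower barrier, and it guessed a size for the gap.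

Unless something else is named, an energy here is an electronic energy at ωB97M-V/def2-TZVP on geometries from B3LYP-D3(BJ)/def2-SVP in the gas phase, and a barrier is counted from the separated molecules. For the order of the two members, the blind forecast that the trifluoroacetyl member would have the lower barrier does not hold: the barrier in electronic energy above the separated molecules at ωB97M-V/def2-TZVP//B3LYP-D3(BJ)/def2-SVP in the gas phase for the trifluoroacetyl member, 11.0 kcal/mol, is higher than that for the acetyl member, 9.5 kcal/mol. On the width of the gap, the blind forecast of 2.0 kcal/mol for the gap by which the trifluoroacetyl member would lie below the other, both barriers taken in electronic energy above the separated molecules at ωB97M-V/def2-TZVP//B3LYP-D3(BJ)/def2-SVP in the gas phase, came out 3.5 kcal/mol too large. Taken from one member to the other, the barrier in electronic energy above the separated molecules at ωB97M-V/def2-TZVP//B3LYP-D3(BJ)/def2-SVP in the gas phase of the acetyl member lies 1.5 kcal/mol below that of the trifluoroacetyl member.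

What has to be known next is how each transition state stands. By bond order is meant the Wiberg bond order in the IAO basis, at B3LYP-D3(BJ)/def2-SVP. The group stands on N6. The bonds to ask about are N6-C5, then N8-C2. Looking at these two bonds, at the transition state of the trifluoroacetyl member, N6-C5 and N8-C2 are about equally far along. And how do the members compare in bond progress? The two members are about the same in the mean share of their change in bond order that the two forming bonds have made, the share of its change in bond order that N8-C2 has made, the share of its change in bond order that N6-C5 has made and the synchronicity, all at the transition state.

Where does each step end? The reaction energy in electronic energy between the separate, relaxed molecules of the two sides at ωB97M-V/def2-TZVP//B3LYP-D3(BJ)/def2-SVP in the gas phase for the acetyl member, -48.6 kcal/mol, is lower than that for the trifluoroacetyl member, -42.0 kcal/mol.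

One check remains: what do the barriers look like at the level of the geometries? The barrier in electronic energy above the separated molecules at B3LYP-D3(BJ)/def2-SVP in the gas phase for the acetyl member, 1.3 kcal/mol, is lower than that for the trifluoroacetyl member, 2.4 kcal/mol.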